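I start with the drawing: `C[C:8]#[C:4][CH2:3][N@@+:9](C)(c1ccccc1)[O-:5]>>C[C:8](=[C:4]=[CH2:3])[O:5][N:9](C)c1ccccc1`. N9 carries a formal positive charge and O5 a formal negative one. N9 also holds a methyl group, a phenyl ring and the methylene carbon C3. C3 is joined to the alkyne carbon C4, and the triple bond runs on to C8, which bears a second methyl group. On the right, O5 is bonded to C8 and N9 keeps its methyl group and phenyl ring. So C8-O5 forms and C3-N9 breaks. C4-C3 rises to a double bond, and C8-C4 drops to a double bond. The step drawn here, read from left to right, is a [2,3] shift of propargylamine N-oxides to O-allenyl hydroxylamines.

How high is the saddle point of this step? And which number do I mean when I say the barrier? I take the kinds of energy one at a time, beginning with the bare electronic energy. I fix the convention now: unless the sentence names something else, read every energy as electronic energy at ωB97M-V/def2-TZVP on geometries from B3LYP-D3(BJ)/def2-SVP in the gas phase and every barrier as measured from the reactant at its lowest located minimum. The calculation finds a barrier of 20.1 kcal/mol in electronic energy above the reactant at its lowest located minimum at ωB97M-V/def2-TZVP//B3LYP-D3(BJ)/def2-SVP in the gas phase. With zero-point energy included, I have a barrier of 18.4 kcal/mol in electronic energy with zero-point energy above the reactant at its lowest located minimum at ωB97M-V/def2-TZVP//B3LYP-D3(BJ)/def2-SVP in the gas phase. Enthalpy brings me to a barrier of 18.4 kcal/mol in enthalpy above the reactant at its lowest located minimum at ωB97M-V/def2-TZVP//B3LYP-D3(BJ)/def2-SVP in the gas phase. Now the harmonic free energy: the step has a barrier of 18.2 kcal/mol in free energy (harmonic, 1 atm) above the reactant at its lowest located minimum at ωB97M-V/def2-TZVP//B3LYP-D3(BJ)/def2-SVP in the gas phase. I also want the size of that shift. Going from electronic energy to free energy (harmonic, 1 atm) at B3LYP-D3(BJ)/def2-SVP in the gas phase lowers the barrier, counted from the reactant at its lowest located minimum, by 1.9 kcal/mol. Low modes are next, and the treatment after Grimme leaves me with a barrier of 18.3 kcal/mol in free energy (low modes after Grimme, 1 atm) above the reactant at its lowest located minimum at ωB97M-V/def2-TZVP//B3LYP-D3(BJ)/def2-SVP in the gas phase.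

Now the standard state. The standard state of a free energy for a dissolved species is the fixed reference concentration at which that species is counted, in place of a fixed reference pressure. On that footing, the harmonic treatment gives a barrier of 18.2 kcal/mol in free energy (harmonic, 1 M) above the reactant at its lowest located minimum at ωB97M-V/def2-TZVP//B3LYP-D3(BJ)/def2-SVP in the gas phase. The treatment after Grimme gives a barrier of 18.3 kcal/mol in free energy (low modes after Grimme, 1 M) above the reactant at its lowest located minimum at ωB97M-V/def2-TZVP//B3LYP-D3(BJ)/def2-SVP in the gas phase.

Where does my count begin? So far it begins at the lowest minimum of the reactant. The path has a minimum at its reactant end, and that is a starting point of its own. Counting from there, I take a barrier of 18.4 kcal/mol in electronic energy above the minimum at the reactant end of the path at ωB97M-V/def2-TZVP//B3LYP-D3(BJ)/def2-SVP in the gas phase.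

Where does the step lead? It has a reaction energy of -17.4 kcal/mol in electronic energy between the minima at the two ends of the path at ωB97M-V/def2-TZVP//B3LYP-D3(BJ)/def2-SVP in the gas phase. It also has a reaction energy of -24.1 kcal/mol in electronic energy between the minima at the two ends of the path at B3LYP-D3(BJ)/def2-SVP in the gas phase.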